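Let us read the drawing before anything else. One reactant is methanol, `C[OH:2]`: O2 carries a methyl group and the hydrogen H2. The other is an imine, `[H]/N=[C:4](\C)[CH2:8]C`: C4 is the imine carbon, doubly bonded to a nitrogen that bears a hydrogen, and it holds a methyl group on one side and an ethyl group on the other. C8 is the methylene carbon of that ethyl group, so it sits between C4 and a terminal methyl.

Now the products, `C[CH3:8]` and `[H]/N=[C:4](\C)[O:2]C`. The ethyl group has left C4 and picked up H2 to give ethane, and the methoxy oxygen stands on C4 in its place. Two bonds form, C8-H2 and C4-O2. Two bonds break, O2-H2 and C8-C4. The carbon-nitrogen double bond is drawn the same on both sides. The four reacting atoms O2, H2, C8 and C4 close a ring of four atoms at the transition state.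

What do we want to know about that ring? How long is each of its four edges, and which of the changing bonds have come further?

The RGD1 data set gives the saddle point and the energies: electronic energies at B3LYP-D3/TZVP in the gas phase, each side as the set optimised it, each molecule on its own. Ours, on the set's geometries, are the bond orders (Wiberg, IAO basis) and the IAO charges, at B3LYP-D3(BJ)/def2-SVP. The set assigned the saddle point to this reaction with a trained classifier, and it reports no path followed from it at a DFT level.

The optimised saddle point shows 1.35 Å for C8-H2 and 1.89 Å for C4-O2 and 1.28 Å for O2-H2 and 2.11 Å for C8-C4 at the transition state. On how far the forming bonds have come: C8-H2 has made 40% of its change in bond order, and C4-O2 has made 38% of its change in bond order. For the breaking bonds we find that O2-H2 has made 62% of its change in bond order, and C8-C4 has made 65% of its change in bond order. Setting the carbon-carbon bond against the new bond to oxygen at C4: at the transition state, C8-C4 is further along than C4-O2. At the oxygen itself, O2-H2 is further along than C4-O2 at the transition state.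

Does this picture sit nearer to the reactants or to the products? Here on average the four forming and breaking bonds stand at 51% of their change in bond order at the transition state, and the saddle point is central.

How high is the climb into this four-membered ring? The calculation gives a barrier of 78.1 kcal/mol above the separate reactants. How do the two sides compare? Between them the data set has a reaction energy of -7.7 kcal/mol. For the way back, ethane and the methoxy imine face a reverse barrier above the separate products that comes to 85.8 kcal/mol.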